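How close do the two methylene ends of this chain stand at the saddle point, and what does the passage cost? Here is the step as drawn: `CC(=O)O[C:11](/[CH:2]=[CH:3]\[CH:4]=[CH2:10])=[CH:8]/[CH:1]=[CH2:7]>>CC(=O)O[C:11]1=[CH:2]/[CH:3]=[CH:4]\[CH2:10][CH2:7]/[CH:1]=[CH:8]\1`. Read along the chain with me, and you meet C10, C4, C3, C2, C11, C8, C1 and C7, with double and single bonds alternating down its length. Which bond has to form? C10-C7 forms, and it links the two ends of the chain. Count the ring atoms in the product and you get eight. What happens along the rest of the chain? C10-C4, C3-C2, C11-C8 and C1-C7 each drop to a single bond, while C4-C3, C2-C11 and C8-C1 each rise to a double bond. And the substituent? The acetoxy group stands on C11, inside the chain, and C10 and C7 carry hydrogens alone.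

The step drawn here, read from left to right, is an 8 pi electrocyclic ring closure of an octatetraene. The overall barrier would be counted from the lowest conformer of the tetraene; the reactant end of the computed path is a coiled form of the chain that lies above that conformer, so a height counted from that end is smaller and is not the overall barrier of the reaction.

Now go to the saddle point and start with the gap between the two ends. The optimised structure has C10-C7 at 2.38 Å at the transition state, and the path finishes with C10-C7 at 1.53 Å at the product end of the path. How far has the new bond come? The charges are IAO charges and the bond orders are of Wiberg's kind, in the IAO basis, at B3LYP-D3(BJ)/def2-SVP. The new link shows a C10-C7 bond order of 0.28 at the transition state, and C10-C7 has covered 25% of the way to its product bond order. What about the old double bonds at the two ends? At the C7 end you find a C1-C7 bond order of 1.57 beside a C8-C1 bond order of 1.32. At the C10 end you find a C10-C4 bond order of 1.57 beside a C4-C3 bond order of 1.32. Does one end hand electrons to the other on the way in? Take each atom in turn. The calculation has a charge of -0.25 e on C10 at the reactant end of the path and a charge of -0.24 e on C10 at the transition state. For the other end it has a charge of -0.26 e on C7 at the reactant end of the path and a charge of -0.25 e on C7 at the transition state. Where does all this place the saddle point along the path? The saddle point is early.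

Now for the cost. Unless something else is named, an energy here is an electronic energy at M06-2X/def2-TZVP on geometries from B3LYP-D3(BJ)/def2-SVP in the gas phase and a barrier is counted from the minimum at the reactant end of the path. How high is the pass on the computed path? You get a 5.2 kcal/mol barrier at M06-2X/def2-TZVP//B3LYP-D3(BJ)/def2-SVP in the gas phase, in electronic energy, above the minimum at the reactant end of the path. Does a surrounding medium move the barrier? Take acetonitrile as one case: the barrier, counted from the reactant at its lowest located minimum, moves by 0.0 kcal/mol on the way from the gas phase into the SMD (solvation model based on density) continuum model of acetonitrile, at B3LYP-D3(BJ)/def2-SVP, in electronic energy: the two values count as about the same. And where does the step end? The calculation arrives at a -25.2 kcal/mol reaction energy at M06-2X/def2-TZVP//B3LYP-D3(BJ)/def2-SVP in the gas phase, in electronic energy, between the minima at the two ends of the path.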